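Here is what is drawn: `C1(NS(/[CH:3]=[CH:2]/c2cccc(c2)C(F)(F)F)(=O)=O)CCNCC1.[CH:6]1[CH:9]=[CH:7]C[CH:1]=1>>[CH:9]1[C@@H:7]2C[C@H:1]([CH:6]=1)[C@H:3]([C@@H:2]2c1cc(C(F)(F)F)ccc1)S(=O)(=O)NC1CCNCC1`. I read the left side. The substrate holds the double bond C3-C2. C3 carries the sulfonyl group. C2 carries an aryl ring, and that ring bears a trifluoromethyl group. The sulfur also carries a nitrogen, which sits on a saturated six-membered ring holding a second nitrogen. The cyclopentadiene holds the double bonds C7-C9 and C6-C1, joined through C9-C6. Now the right side. C2 is bonded to C7, and C3 is bonded to C1. So two bonds form, C2-C7 and C3-C1. C3-C2 turns into a single bond. C7-C9 and C6-C1 drop to single bonds too. C9-C6 turns into a double bond. In the product, the methylene carbon of the cyclopentadiene bridges C7 and C1. This is a Diels-Alder reaction.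

I set down a forecast before any number. The forecaster saw the drawings, the bonds that change, the method and the questions, and no number. The forecaster judged the sulfonamide group a moderate acceptor. It reasoned that this group would work mostly through induction and polarisation. It expected less activation than a carbonyl group would give. The forecaster thought the aryl ring on C2 would pull the other way. It reasoned that conjugation with that ring would be lost on reaction. It judged that the trifluoromethyl group would change little overall. The forecaster expected a higher barrier for a disubstituted, conjugated alkene. It thought the reactive, pre-organised diene would work against that.

The forecaster reasoned that the sulfonyl group would make C2 the more electrophilic end. It expected polarisation to make C2-C7 the shorter forming bond. It thought benzylic stabilisation at C2 would temper that difference. It judged that the size of the groups on C2 and C3 would temper it too.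

Now I turn to the calculation. A neural network potential named OrbMol v2 yielded both geometries and energies. The potential approximates ωB97M-V with def2-TZVPD. Energies and geometries both include a correction from a small network taught on similar steps at the potential's target DFT level. The scale is gas-phase electronic energy, from the complex of the two partners.

How high is the step? The calculation arrives at a barrier of 17.3 kcal/mol. The blind guess of 22.0 kcal/mol for the barrier came out 4.7 kcal/mol too high. For the whole step I note an energy change of -27.7 kcal/mol from the first minimum to the last. The barrier starts from a single arrangement and conformer of the partners, and a lower one may exist.

Next I look at the transition state. The charges and the Wiberg bond orders come from GFN2-xTB. The double bond of the substrate comes with a bond order of 1.48 for C3-C2 in the transition state. In the cyclopentadiene I read a bond order of 1.49 for C7-C9, a bond order of 1.38 for C9-C6 and a bond order of 1.47 for C6-C1. The forming bonds have a bond order of 0.27 for C2-C7 and a bond order of 0.32 for C3-C1. I check the charges too. The substrate has taken up electron density at the transition state, and the cyclopentadiene has given up electron density at the saddle point.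

Now the distances. For scale I note C2-C7 measuring 1.57 Å at the path's end and C3-C1 at 1.56 Å at the path's product end. I commit to the first forming distance on my list: C2-C7 at 2.25 Å at the saddle point. The guess of 2.17 Å for C2-C7 was 0.08 Å too short. The other distance is C3-C1 at 2.21 Å at the saddle. The forecast of 2.30 Å for C3-C1 proved 0.09 Å too long. The sulfonyl group on the alkene lies away from the diene (exo), and the other approach is not told here.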